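The ring of atoms in which the bonds change has six members at the saddle point, and those atoms belong to this reaction: `[H]/[N:8]=[CH:2]/CN[CH:1]([OH:5])[CH:6]=C>>C=[CH:6][CH:2](CN[CH:1]=[O:5])[NH2:8]`. The class of this step gathers steps that start from one molecule, drawn from a public data set and recomputed at one level, in each of which, as here, a carbon-carbon bond forms, a hydrogen-nitrogen bond forms, a carbon-carbon bond breaks, a hydrogen-oxygen bond breaks, a carbon-oxygen single bond becomes a double bond and a carbon-nitrogen double bond becomes a single bond. Membership goes by the changing bonds and by which of them share an atom, not by what else the molecule bears; the largest member has 10 non-hydrogen atoms.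

The reactant is an open chain, with no ring as drawn. One end is an imine: C2 carries one hydrogen and a double bond to N8, and N8 carries one hydrogen. From C2 a methylene group leads to an amine nitrogen with one hydrogen, and that nitrogen is bonded to C1. C1 bears four groups: the amine nitrogen, one hydrogen, the hydroxyl oxygen O5 with its hydrogen H5, and C6, the inner carbon of a vinyl group. In this step C1-C6 breaks and C2-C6 forms, with the vinyl group ending up on C2. H5 changes partner in the same step: O5-H5 breaks and N8-H5 forms. C1-O5 rises to a double bond, and C2-N8 drops to a single bond. The product, `C=[CH:6][CH:2]([NH2:8])CN[CH:1]=[O:5]`, is a formamide: C1 is now a formyl carbon on the amine nitrogen, and C2 is a saturated carbon bearing the vinyl group and an amino group with two hydrogens on N8.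

In this class one molecule passes through the saddle point; level, geometries and harmonic frequencies: B3LYP-D3(BJ)/def2-SVP, gas phase; both barriers count from the minimum at the reactant end of the path. Vibrations keep half a quantum each even at absolute zero: the zero-point energy; its change on the way to the saddle point goes into the barrier. This step's barrier is 43.5 kcal/mol in electronic energy and 41.1 kcal/mol with zero-point energy: a correction of -2.4 kcal/mol. The class is counted over 30 steps: their median correction is -3.0 kcal/mol, and four in five of them fall between -4.1 kcal/mol and -2.1 kcal/mol; the step told here lies inside that range. A margin of 1.1 kcal/mol around the electronic barrier less 3.0 kcal/mol took in at least four in five of these steps: keep it for a further step. Checked on this step itself: 40.5 kcal/mol from the rule, 41.1 kcal/mol from the calculation, a distance of 0.6 kcal/mol, inside the margin.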